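`[H]/N=[CH:1]\[CH2:8][C:3](O)=[O:2]`

Two bonds carry this step: C1-O2 forms and C8-C1 breaks. In the reactant `[H]/N=[CH:1]\[CH2:8][C:3](O)=[O:2]` the imine carbon C1 is attached to the methylene carbon C8, and C8 is attached to the carboxyl carbon C3, which bears a hydroxyl group and the doubly bonded oxygen O2. In the product `[H]/N=[CH:1]\[O:2][C:3](O)=[CH2:8]` C1 is attached to O2. The imine carbon thus moves from one neighbour of C3 to the other. The two remaining bonds of the reacting set adjust as drawn: C8-C3 rises to a double bond, and C3-O2 drops to a single bond. At the saddle point the reacting atoms C1, O2, C3 and C8 form a ring of four atoms.

The saddle point and the minima on both sides of it were optimised at B3LYP-D3(BJ)/def2-SVP in the gas phase. Every other level enters as a single point on those geometries. How high is the barrier of this migration, and by how much does its value depend on the level that is named with it? One convention comes before any energy: unless something else is named, an energy here is an electronic energy at B3LYP-D3(BJ)/def2-SVP in the gas phase, and a barrier is counted from the minimum at the reactant end of the path.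

The shifts are taken one level at a time, starting from the geometry's own level. For the dispersion term alone, at B3LYP-D3(BJ)/def2-SVP, in electronic energy, the D3(BJ) dispersion term moves the barrier, counted from the minimum at the reactant end of the path, by 0.5 kcal/mol, which counts as about the same. The next level differs in both its functional and its basis set: in electronic energy in the gas phase, the change from B3LYP-D3(BJ)/def2-SVP to M06-2X/def2-TZVP//B3LYP-D3(BJ)/def2-SVP raises the barrier, counted from the minimum at the reactant end of the path, by 2.9 kcal/mol. For the remaining level, in electronic energy in the gas phase, the change from B3LYP-D3(BJ)/def2-SVP to ωB97M-V/def2-TZVP//B3LYP-D3(BJ)/def2-SVP raises the barrier, counted from the minimum at the reactant end of the path, by 3.0 kcal/mol.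

The barriers themselves come in the same order of levels: on the geometries optimised at B3LYP-D3(BJ)/def2-SVP, the saddle point's and those of the minima on both sides, the barrier in electronic energy above the minimum at the reactant end of the path in the gas phase comes to 72.1 kcal/mol at B3LYP-D3(BJ)/def2-SVP, 72.5 kcal/mol at B3LYP/def2-SVP, 75.0 kcal/mol at M06-2X/def2-TZVP and 75.1 kcal/mol at ωB97M-V/def2-TZVP.

What does the exchange of a carbon-carbon bond for a carbon-oxygen bond cost between the two minima? The geometry's own level yields a reaction energy of 25.8 kcal/mol in electronic energy between the minima at the two ends of the path at B3LYP-D3(BJ)/def2-SVP in the gas phase. With the dispersion term left out, the calculation finds a reaction energy of 26.1 kcal/mol in electronic energy between the minima at the two ends of the path at B3LYP/def2-SVP//B3LYP-D3(BJ)/def2-SVP in the gas phase. The third level in the series has a reaction energy of 24.3 kcal/mol in electronic energy between the minima at the two ends of the path at M06-2X/def2-TZVP//B3LYP-D3(BJ)/def2-SVP in the gas phase. The series closes with a reaction energy of 26.9 kcal/mol in electronic energy between the minima at the two ends of the path at ωB97M-V/def2-TZVP//B3LYP-D3(BJ)/def2-SVP in the gas phase.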